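One bond has to break in `O=C[C@@H:3]1[CH2:9][C:2](C(F)(F)F)=[N:8]1>>O=C/[CH:3]=[N:8]\[C:2](C(F)(F)F)=[CH2:9]`, namely C9-C3, and three more bonds between the reacting atoms, C9-C2, N8-C3 and C2-N8, change their order. The step drawn here, read from left to right, is a four-electron ring opening of a 1-azetine. Reactant and product are neutral isomers: no atom enters or leaves, and no new pair of atoms becomes bonded. The reactant is a four-membered ring of three carbons and one nitrogen. Its ring holds one double bond, C2-N8, and three single bonds, N8-C3, C9-C3 and C9-C2. C9 and N8 each stand between C2 and C3. C3 is the stereocentre of the molecule: besides its two ring bonds it carries one hydrogen and a formyl group outside the ring. C9 is a methylene group with two hydrogens. C2 carries a trifluoromethyl group and no hydrogen, and N8 carries no hydrogen or other substituent. The formyl and trifluoromethyl groups keep all their own bonds through the step. Breaking C9-C3 opens the ring, and C9 remains attached through C2 alone. C9-C2 rises to a double bond, N8-C3 rises to a double bond, and C2-N8 drops to a single bond. The product has no ring. It is an open chain that ends in a methylene group, C9, doubly bonded to C2, and C2 also bears the trifluoromethyl group. C3 bears its hydrogen and the formyl group on a double bond to N8, drawn with the formyl carbon and C2 on the same side of that bond. C3 is no longer a stereocentre. Read from the formyl oxygen, the chain runs through alternating double and single bonds to C9. Both barriers count from the reactant at its lowest located minimum, at B3LYP-D3(BJ)/def2-SVP, with geometries and harmonic frequencies of that level, as an ideal gas at 298.15 K and 1 atm; in this class one molecule passes through the saddle point. The Gibbs free energy of activation is the electronic barrier plus the changes in zero-point energy and thermal enthalpy, plus the entropy term, which is minus the temperature times the change in entropy. In electronic energy 27.1 kcal/mol, in free energy 25.8 kcal/mol: this reaction's correction comes to -1.3 kcal/mol. Four in five of 329 counted reactions of the class show a correction from -2.4 kcal/mol to -1.1 kcal/mol, median -1.6 kcal/mol; here it lies inside that range. For a further reaction of the class: its electronic barrier less 1.6 kcal/mol, margin 0.8 kcal/mol: enough in at least four of five counted reactions. Here: 27.1 kcal/mol less 1.6 kcal/mol leaves 25.5 kcal/mol, against 25.8 kcal/mol computed: 0.3 kcal/mol apart, inside the margin.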